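`[Ni:2]([CH2:3][CH2:5]c1cccc2c(-c3oc4ccc(N)cc4n3)cccc21)([Cl:1])<-[C:6]1N(c2c(C)cc(C)cc2C)CCN1c1c(cc(C)cc1C)C`

The answer opens with the groups next to Ni2, read from the step itself: `[Ni:2]([CH2:3][CH2:5]c1cccc2c(-c3oc4ccc(N)cc4n3)cccc21)([Cl:1])<-[C:6]1N(c2c(C)cc(C)cc2C)CCN1c1c(cc(C)cc1C)C>>[NiH:2]<-1(<-[C:6]2N(c3c(cc(cc3C)C)C)CCN2c2c(C)cc(cc2C)C)([Cl:1])<-[CH:5](=[CH2:3]1)c1c2c(c(ccc2)-c2oc3c(n2)cc(cc3)N)ccc1`. The ligands on Ni2 at the start include a dimesityl imidazolidinylidene carbene and chloride, and beside them stands C3, the end of a chain C3-C5 whose C5 carries a naphthalene ring; that ring bears a benzoxazole with an amine on its far side. An arrow in the drawing marks a ligand atom that lends electrons to the metal, and arrows from neighbouring carbons stand for one side-on hold. The drawing of the finish holds C3 and C5 together on Ni2 as an alkene, with the former H5, Cl1 and C6 as the other neighbours. What happens here is a beta-hydride elimination at nickel. As drawn, Ni2-H5 forms, and C5-H5 breaks. The neural network potential OrbMol v2 produced the energies and structures. The drawing leaves it out, but at the start H5 and C5 are already held by Ni2, an agostic contact.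

The forecaster worked blind, with the drawing, the kind of step and a note on the starting form before it and no number, and reasoned that much of the approach was already paid for, since C5-H5 leaned into the open site and the metal was in effect square planar. The compact, fairly electrophilic nickel centre and its weak metal-carbon bonds pointed to a low barrier, while the chloride lent electrons, kept the agostic hold in check and stopped the transfer from running without any barrier. C3 sat opposite the strongly donating carbene, which the forecaster took to weaken Ni2-C3 and help that carbon slip into a side-on alkene. The naphthyl group on C5 promised to stabilise the growing alkene through conjugation, but it crowded the metal, the mesityl rings pressed on it for a small penalty, and the remote benzoxazole and amine were judged to matter little. Hydride and alkene ended in a strained arrangement in the product, and the forecaster therefore placed the saddle point somewhat late. Ni2-H5 at that point was to be near a full hydride bond, a little longer than in the product and clearly shorter than the agostic contact.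

The calculation now answers the forecast point by point. What does the step cost? Gas-phase electronic energy is meant, counted from the first minimum; the electronic energies were corrected by a small network taught on like steps at ωB97M-V/def2-TZVPD. The step meets a 2.5 kcal/mol barrier. The barrier belongs to a single starting conformer. The guess of 7.0 kcal/mol for the barrier turned out 4.5 kcal/mol too high. The end minus the start comes to -0.6 kcal/mol, and the two count as level. In one direction, forward or back, the barrier is near the error of the method. Electronic energies contain no zero-point energy, and a hydrogen moves in this step. OrbMol v2 aims to copy ωB97M-V with def2-TZVPD.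

The contact that the step begins from comes next. At the outset C5-H5 comes to 1.24 Å, and Ni2-C5 is 2.12 Å at the outset. At the outset the angle C5-H5-Ni2 measures 95°. How far along is the hydrogen at the top? At the top Ni2-H5 is 1.45 Å; it is 1.61 Å at the outset and 1.44 Å at the finish. The guess for Ni2-H5 at the saddle point, 1.47 Å, was 0.02 Å too long. The saddle-point length of C5-H5 is left out, as the method fixes it less well. The carbon chain takes its turn after the hydrogen. C3-C5 runs from 1.47 Å at the outset to 1.40 Å at the top and to 1.36 Å at the finish. Ni2-C3 passes from 1.89 Å at the outset to 1.99 Å at the top. The carbene and the chloride complete the picture. Ni2-C6 measures 1.90 Å at the top, against 1.96 Å at the outset and 1.87 Å at the finish, and Ni2-Cl1 passes from 2.18 Å through 2.23 Å at the top to 2.26 Å. The arrangement around the metal closes the account of the geometry. On Ni2, C3 lies opposite C6 at the start and the former H5 opposite Cl1 at the end; rearranged forms were left out. A last word concerns the electrons and the reach of the work. All three points were computed with paired spins, as a singlet. The remaining steps of the cycle were left out.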